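Let's take this one slowly, and you start with nothing but the drawing. In `c1ccc([N-:7][N+:1]#[CH:2])cc1` you find a phenyl ring on N7, and N7 carries the formal negative charge. Next to it stands N1, with the formal positive charge, and N1 is joined by a triple bond to C2, a carbon that bears a single hydrogen. In `CC[C:9](C)=[CH2:5]` the double bond runs between C5 and C9. C5 is a methylene end, and C9 carries a methyl group and an ethyl group. Now put the two side by side: `c1ccc([N-:7][N+:1]#[CH:2])cc1.CC[C:9](C)=[CH2:5]>>CC[C@@:9]1(C)[N:7](c2ccccc2)[N:1]=[CH:2][CH2:5]1`. As drawn, from left to right, this step is a 1,3-dipolar cycloaddition of a nitrile imine to an alkene.

Read what the drawing demands. Two bonds form, C2-C5 and N7-C9. C5-C9 drops to a single bond. C2-N1 is drawn triple on the left and double on the right. The product as drawn has a five-membered ring. In that ring C9 holds the methyl group, the ethyl group, C5 and N7, and C5 stands between C2 and C9. The phenyl ring stays on N7, C2 keeps its hydrogen, and N1 and N7 stay joined, with no formal charge on either of them in the product.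

Now walk the path from the reactant end, and for that you need two conventions. Here the level is B3LYP-D3(BJ)/def2-SVP in the gas phase, energies are told in electronic energy and a barrier is measured from the complex of the two partners, save where something else is named. Bond orders are Wiberg bond orders in the IAO basis and charges are IAO charges.

Keep your eye on C2-C5 and N7-C9. 2% of the way along the stretch of the path in which the bonds change, the electronic energy at B3LYP-D3(BJ)/def2-SVP in the gas phase lies 5.4 kcal/mol above the complex of the two partners; C2-C5 measures 2.68 Å (bond order 0.07), N7-C9 measures 2.79 Å (0.04).

Where does the transition state lie? The transition state lies at 24% of the stretch of the path in which the bonds change. How high is it? The calculation gives an 8.6 kcal/mol barrier in electronic energy above the complex of the two partners at B3LYP-D3(BJ)/def2-SVP in the gas phase. Beside that figure stands an 11.6 kcal/mol barrier in electronic energy above the complex of the two partners at ωB97M-V/def2-TZVP//B3LYP-D3(BJ)/def2-SVP in the gas phase. How far have the two forming bonds come at that point? The two forming bonds have made 20% of their change in bond order at the transition state, on average: by that measure (under 40% early, over 60% late) it is early; where it lies on the way, in per cent of the stretch, is another measure.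

Look once more at C2-C5 and N7-C9. 25% of the way along the stretch of the path in which the bonds change, the electronic energy at B3LYP-D3(BJ)/def2-SVP in the gas phase lies 8.5 kcal/mol above the complex of the two partners; C2-C5 measures 2.28 Å (bond order 0.27), N7-C9 measures 2.61 Å (0.15). From the point at 25% of that stretch the energy has 63.1 kcal/mol yet to fall to the minimum at the product end of the path. The calculation finds a reaction energy of -54.6 kcal/mol in electronic energy between the minima at the two ends of the path at B3LYP-D3(BJ)/def2-SVP in the gas phase.

Do C2-C5 and N7-C9 change together, or one after the other? Along the path C2-C5 changes before N7-C9. At what point of the stretch has each made half of its change? C2-C5 has made half of its change by 37% of the stretch of the path in which the bonds change, and N7-C9 has made half of its change by 58% of that stretch. Along the path the bonds change in one stage.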